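What sits where, from the drawings alone. The azide is `CC(C)[N:5]=[N+:8]=[N-:4]`: the isopropyl group hangs on N5, N8 is the middle nitrogen with the formal plus charge, and N4 is the bare terminal nitrogen with the formal minus charge. The alkyne is `Fc1cc(F)cc(C[C:1]#[CH:3])c1`: C1 carries a methylene linker to a phenyl ring with a fluorine on each meta position, and C3 carries only a hydrogen. Each partner thus has one end with a group on it and one end without: N5 and C1 are the substituted ends, N4 and C3 the open ends.

There are two ways to join them. Each makes two new bonds, one from each azide end to one alkyne carbon. One way is `CC(C)[N:5]=[N+:8]=[N-:4].Fc1cc(F)cc(C[C:1]#[CH:3])c1>>CC(C)[n:5]1[n:8][n:4][cH:3][c:1]1Cc1cc(F)cc(F)c1`. Here N5-C1 forms and N4-C3 forms, and the product `CC(C)n1nncc1Cc1cc(F)cc(F)c1` has the isopropyl group and the difluorobenzyl arm on neighbouring ring atoms. Call this the substituted carbon at substituted nitrogen path. The other way is `CC(C)[N:5]=[N+:8]=[N-:4].Fc1cc(F)cc(C[C:1]#[CH:3])c1>>CC(C)[n:5]1[n:8][n:4][c:1](Cc2cc(F)cc(F)c2)[cH:3]1`. Here N5-C3 forms and N4-C1 forms, and in the product `CC(C)n1cc(Cc2cc(F)cc(F)c2)nn1` a ring carbon bearing hydrogen stands between the nitrogen with the isopropyl group and the carbon with the arm. Call this the substituted carbon at terminal nitrogen path. Either product is a triazole, a ring of five atoms, three nitrogens and two carbons.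

The forecaster reasoned that orbital effects would be weak and almost balanced between the two orientations. It thought that the arm on C1 would polarise the alkyne only weakly. The forecaster expected that the deciding factor would be contact between the two groups: C1 next to N5 should press the isopropyl group against the difluorobenzyl arm and raise that barrier. Sending C1 to N4 should keep the two groups apart and pair the bare C3 with N5. The forecaster expected that the substituted carbon at terminal nitrogen path would have the lower barrier, and it guessed a size for the gap.

Here the level is ωB97M-V/def2-TZVP//B3LYP-D3(BJ)/def2-SVP in the gas phase, energies are told in electronic energy and a barrier is measured from the separated molecules, save where something else is named. The blind forecast that the substituted carbon at terminal nitrogen path would have the lower barrier does not hold: the barrier in electronic energy above the separated molecules at ωB97M-V/def2-TZVP//B3LYP-D3(BJ)/def2-SVP in the gas phase on the substituted carbon at terminal nitrogen path, 20.0 kcal/mol, is higher than that on the substituted carbon at substituted nitrogen path, 17.7 kcal/mol. As for the margin between the two paths, the blind forecast of 2.0 kcal/mol for the gap by which the substituted carbon at terminal nitrogen path would lie below the other, both barriers taken in electronic energy above the separated molecules at ωB97M-V/def2-TZVP//B3LYP-D3(BJ)/def2-SVP in the gas phase, came out 4.3 kcal/mol too large.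

Now the transition states. On the substituted carbon at substituted nitrogen path the reacting atoms form a ring of five atoms. The bond orders are of Wiberg's kind, in the IAO basis and the charges are IAO charges, at B3LYP-D3(BJ)/def2-SVP. The transition state is early in both paths. Taking this path's two new bonds, N5-C1 has made 20% of its change in bond order at the transition state of the substituted carbon at substituted nitrogen path, and N4-C3 has made 25% of its change in bond order. Put as a pair, N4-C3 and N5-C1 are about equally far along at the transition state of the substituted carbon at substituted nitrogen path. Over on the other path, N5-C3 has made 22% of its change in bond order at the transition state of the substituted carbon at terminal nitrogen path, and N4-C1 has made 21% of its change in bond order. For that pair, N5-C3 and N4-C1 are about equally far along at the transition state of the substituted carbon at terminal nitrogen path.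

Next the charges, atom by atom. The nitrogen with the isopropyl group shows -0.22 e on N5 at the transition state of the substituted carbon at substituted nitrogen path, beside -0.20 e on N5 at the transition state of the substituted carbon at terminal nitrogen path. The carbon with the arm shows -0.01 e on C1 at the transition state of the substituted carbon at substituted nitrogen path, beside -0.04 e on C1 at the transition state of the substituted carbon at terminal nitrogen path. The carbon with the hydrogen shows -0.22 e on C3 at the transition state of the substituted carbon at substituted nitrogen path, beside -0.20 e on C3 at the transition state of the substituted carbon at terminal nitrogen path. At the terminal nitrogen, the charge on N4 at the transition state of the substituted carbon at terminal nitrogen path, -0.19 e, and that at the transition state of the substituted carbon at substituted nitrogen path, -0.17 e, are about the same.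

Back to the fork as a whole. The substituted carbon at substituted nitrogen path is favoured over the substituted carbon at terminal nitrogen path, of the paths computed. In barrier terms, the barrier in electronic energy above the separated molecules at ωB97M-V/def2-TZVP//B3LYP-D3(BJ)/def2-SVP in the gas phase of the substituted carbon at substituted nitrogen path lies 2.3 kcal/mol below that of the substituted carbon at terminal nitrogen path. On the products, the reaction energy in electronic energy between the separate, relaxed molecules of the two sides at ωB97M-V/def2-TZVP//B3LYP-D3(BJ)/def2-SVP in the gas phase on the substituted carbon at terminal nitrogen path, -75.7 kcal/mol, and that on the substituted carbon at substituted nitrogen path, -76.3 kcal/mol, are about the same. Last, the geometry level on its own: the barrier in electronic energy above the separated molecules at B3LYP-D3(BJ)/def2-SVP in the gas phase on the substituted carbon at terminal nitrogen path, 14.0 kcal/mol, is higher than that on the substituted carbon at substituted nitrogen path, 11.0 kcal/mol.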